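Notes to self, worth keeping. Read the groups off the drawing: `O=C/[C:9](=[CH:1]\COC[CH:6]=[CH2:8])[CH:7]=[CH2:2]>>O=C[C:9]1=[CH:7][CH2:2][CH2:8][C@H:6]2COC[C@@H:1]21`. C9 carries the aldehyde group and stands between C1 and C7. C1 is doubly bonded to C9 and also bears a methylene that leads through the ether oxygen and a second methylene to C6. C7 and C2 make up the vinyl end, with C2 a terminal methylene. C6 and C8 are the alkene at the other end of that chain, C8 being the second terminal methylene.

The step drawn here, read from left to right, is an intramolecular Diels-Alder reaction.

Two bonds form, C1-C6 and C2-C8. C9-C7 rises to a double bond, while C1-C9, C7-C2 and C6-C8 each drop to a single bond. The drawn product has a six-membered ring fused to a five-membered ring that holds the oxygen. The path studied here is the trans one.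

The forecaster reasoned that the aldehyde group on C9 would polarize the diene running from C1 to C2. It reasoned that the plain alkene would give a weak electronic match, and it thought that the tether would have to make up for that. The forecaster judged that the short tether would make the trans closure costly. It expected C1-C6 to form ahead of C2-C8, because the tether should hold C1 near C6. It reasoned that a single pericyclic step with no intermediate would run in one stage. The forecaster thought that a moderately exothermic reaction with long bonds at the saddle would have a central transition state.

Now the path itself. Here the level is B3LYP-D3(BJ)/def2-SVP in the gas phase, energies are told in electronic energy and a barrier is measured from the minimum at the reactant end of the path, save where something else is named. The bond orders are of Wiberg's kind, in the IAO basis.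

Watching C1-C6 and C2-C8 along the path, the point at 2% of the stretch of the path in which the bonds change has an electronic energy at B3LYP-D3(BJ)/def2-SVP in the gas phase of 7.2 kcal/mol above the minimum at the reactant end of the path, with 2.59 Å for C1-C6 (bond order 0.06), 2.95 Å for C2-C8 (0.05).

Where does the transition state lie? 47% of the stretch of the path in which the bonds change lies before the transition state. The blind forecast that the transition state would be central does not hold: the two forming bonds have made 33% of their change in bond order at the transition state, on average: by that measure (under 40% early, over 60% late) it is early; where it lies on the way, in per cent of the stretch, is another measure.

How high is the climb to that point? The calculation gives a 19.5 kcal/mol barrier at ωB97M-V/def2-TZVP//B3LYP-D3(BJ)/def2-SVP in the gas phase, in electronic energy, above the minimum at the reactant end of the path. Beside it stands a 14.6 kcal/mol barrier at B3LYP-D3(BJ)/def2-SVP in the gas phase, in electronic energy, above the minimum at the reactant end of the path. The blind forecast of 24.0 kcal/mol for the barrier in electronic energy above the minimum at the reactant end of the path at B3LYP-D3(BJ)/def2-SVP in the gas phase proved 9.4 kcal/mol too high.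

Do C1-C6 and C2-C8 change together or one after the other? The blind forecast that C1-C6 would change before C2-C8 along the path stays open: the calculation does not settle it. Bond by bond, C1-C6 has made half of its change by 55% of the stretch of the path in which the bonds change, and C2-C8 has made half of its change by 59% of that stretch.

As for the shape of the profile, the blind forecast that the path would run in one stage holds: along the path the bonds change in one stage.

Back at C1-C6 and C2-C8, the point at 76% of the stretch of the path in which the bonds change has an electronic energy at B3LYP-D3(BJ)/def2-SVP in the gas phase of 2.4 kcal/mol below the minimum at the reactant end of the path, with 1.80 Å for C1-C6 (bond order 0.79), 2.06 Å for C2-C8 (0.76).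

From the point at 76% of that stretch the energy has 40.6 kcal/mol yet to fall to the minimum at the product end of the path. The step as a whole has a reaction energy of -43.0 kcal/mol at B3LYP-D3(BJ)/def2-SVP in the gas phase, in electronic energy, between the minima at the two ends of the path.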